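`C[C:2](C)=[C:1]=O.FC(F)[C:4]#[CH:8]`

Two methyl groups sit on C2 of the ketene, and C2 is joined to C1, the carbon that carries the oxygen. On the alkyne, the difluoromethyl group sits on C4, and C8 at the far end bears a hydrogen. The reaction as drawn is `C[C:2](C)=[C:1]=O.FC(F)[C:4]#[CH:8]>>C[C:2]1(C)[C:1](=O)[C:4](C(F)F)=[CH:8]1`. Two bonds form: C2-C8 and C1-C4. The ring of the drawn product has four atoms. As drawn, from left to right, this step is a [2+2] cycloaddition of a ketene with an alkyne to a cyclobutenone.

From these structures, the carbon-oxygen bond should make C1 the electrophilic site of the ketene. The forecaster reasoned that the difluoromethyl group would withdraw electron density and leave the alkyne a poor nucleophile. The forecaster argued that C8 would ideally attach to C1, so the drawn pairing should be the disfavoured regioisomeric channel. Its barrier was expected to lie above that of a matched path. The forecaster expected the alkyne pi system to be rigid and poorly polarisable, and it judged that this would add to the barrier. For the overall energy, the forecaster reasoned that two pi bonds would be traded for two sigma bonds. The four-membered ring was expected to eat into the energy released, but the change from alkyne to alkene should still leave the step clearly downhill.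

The level is ωB97M-V/def2-TZVP//B3LYP-D3(BJ)/def2-SVP in the gas phase and the energies are given in electronic energy, unless something else is named; a barrier is counted from the separated molecules. The calculation arrives at a barrier of 29.0 kcal/mol in electronic energy above the separated molecules at ωB97M-V/def2-TZVP//B3LYP-D3(BJ)/def2-SVP in the gas phase. On the height of this climb, the blind forecast of 28.0 kcal/mol for the barrier in electronic energy above the separated molecules at ωB97M-V/def2-TZVP//B3LYP-D3(BJ)/def2-SVP in the gas phase lies 1.0 kcal/mol under the calculated value and counts as a hit.

The minimum at the reactant end of the path offers a second starting point, and the same saddle point then comes with a barrier of 32.7 kcal/mol in electronic energy above the complex of the two partners at ωB97M-V/def2-TZVP//B3LYP-D3(BJ)/def2-SVP in the gas phase. Counted from the complex of the two partners the barrier in electronic energy at B3LYP-D3(BJ)/def2-SVP in the gas phase is 5.8 kcal/mol higher than counted from the separated molecules. One caution: in a basis of this size each partner borrows the other's basis functions once the two are close, which lowers the complex and the transition state by a few kcal/mol against the separated molecules (basis-set superposition).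

The next comparison keeps the geometries fixed and changes the method alone. On the geometries optimised at B3LYP-D3(BJ)/def2-SVP, the saddle point's and those of the minima on both sides, the barrier in electronic energy above the separated molecules in the gas phase comes to 21.1 kcal/mol at B3LYP-D3(BJ)/def2-SVP, 25.8 kcal/mol at B3LYP/6-31G(d), 21.2 kcal/mol at PBE0-D3(BJ)/def2-TZVP and 29.0 kcal/mol at ωB97M-V/def2-TZVP. Measured from the geometry's own level, going from B3LYP-D3(BJ)/def2-SVP to B3LYP/6-31G(d)//B3LYP-D3(BJ)/def2-SVP, in electronic energy in the gas phase, raises the barrier, counted from the separated molecules, by 4.7 kcal/mol. Going from B3LYP-D3(BJ)/def2-SVP to PBE0-D3(BJ)/def2-TZVP//B3LYP-D3(BJ)/def2-SVP, in electronic energy in the gas phase, moves the barrier, counted from the separated molecules, by 0.1 kcal/mol, which counts as about the same.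

The path ends at the cyclobutenone. The step shows a reaction energy in electronic energy between the minima at the two ends of the path at B3LYP-D3(BJ)/def2-SVP in the gas phase that comes to -42.6 kcal/mol. The path shows a reaction energy in electronic energy between the minima at the two ends of the path at ωB97M-V/def2-TZVP//B3LYP-D3(BJ)/def2-SVP in the gas phase that comes to -42.9 kcal/mol. The two sides show a reaction energy in electronic energy between the separate, relaxed molecules of the two sides at ωB97M-V/def2-TZVP//B3LYP-D3(BJ)/def2-SVP in the gas phase that comes to -46.5 kcal/mol. The blind forecast of -35.0 kcal/mol for the reaction energy in electronic energy between the separate, relaxed molecules of the two sides at ωB97M-V/def2-TZVP//B3LYP-D3(BJ)/def2-SVP in the gas phase lies 11.5 kcal/mol over the calculated value.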